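What did the forecaster have to go on? It saw the drawn reactant `[H]/N=C(\C)N(N)CCO`, the two products `CC1(N)CN1N` and `C=O`, and the list of bonds that change. It saw no energy, no distance and no bond order from any calculation.

What do the structures themselves say? In the labelled reaction `[H]/[N:2]=[C:5](\C)N(N)[CH2:6][CH2:4][OH:3]>>C[C:5]1([NH2:2])N(N)[CH2:6]1.[O:3]=[CH2:4]`, the hydroxyl hydrogen H3 leaves O3 and goes to the imine nitrogen N2. O3-H3 breaks and N2-H3 forms. C6-C4 breaks, which sets the oxygen-bearing carbon free as a separate small carbonyl molecule, and C6-C5 forms. C6 and C5 are both joined to the same substituted nitrogen, so the new bond closes a ring of three atoms. The reacting atoms H3, N2, C5, C6, C4 and O3 form a ring of six at the transition state.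

How high would the barrier be? The forecaster reasoned that a carbon-carbon single bond has to be given up in the same motion that builds a small ring. It also thought that the hydrogen would reach the nitrogen through a bent arrangement. To the forecaster the neighbouring nitrogen on C5 could feed electrons toward that carbon and should thereby make attack there costlier. From all this it expected a barrier above that of ordinary six-membered hydrogen shifts.

What would the geometry look like? The forecaster judged ring closure to be the most reluctant part of the motion, so it expected the new carbon-carbon contact to be still long at the saddle point. The hydrogen transfer should, in the forecaster's view, have gone a good way toward nitrogen by then. The forecaster assumed an energetically costly product side, and it expected a transition state that looks like the products.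

Now the calculation, beginning with geometry. The saddle point it locates has C6-C5 at 1.90 Å and N2-H3 at 1.11 Å and C6-C4 at 2.04 Å and O3-H3 at 1.48 Å at the transition state. For reference, the two breaking bonds start from a C6-C4 distance of 1.54 Å at the reactant end of the path and an O3-H3 distance of 0.97 Å. The two forming bonds end at a C6-C5 distance of 1.49 Å at the product end of the path and an N2-H3 distance of 1.02 Å.

How far has each bond come? A convention is needed here: by bond order is meant the Wiberg bond order in the IAO basis, by charge the IAO charge, at B3LYP-D3(BJ)/def2-SVP. For the two bonds to hydrogen the calculation gives this much: N2-H3 has covered 76% of the way to its product bond order at the transition state, and O3-H3 has covered 78% of the way to its product bond order. For the two carbon-carbon bonds, C6-C5 has covered 44% of the way to its product bond order, and C6-C4 has covered 52% of the way to its product bond order. Across the set, the four forming and breaking bonds have made 62% of their change in bond order on average. The calculation also gives a synchronicity of 0.84 at the transition state, and the path runs in one stage.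

What of the two bonds that stay but alter in order? The calculation finds C4-O3 with a bond order of 1.45 at the transition state and C5-N2 with a bond order of 1.31.

How high is the climb? The convention for energies: barriers are counted from the minimum at the reactant end of the path; unless something else is named they are given in electronic energy, in the gas phase, at ωB97M-V/def2-TZVP//B3LYP-D3(BJ)/def2-SVP. The calculation gives a 72.7 kcal/mol barrier in electronic energy above the minimum at the reactant end of the path at ωB97M-V/def2-TZVP//B3LYP-D3(BJ)/def2-SVP in the gas phase. Across the methods, the same saddle point gives a barrier in electronic energy above the minimum at the reactant end of the path in the gas phase of 69.5 kcal/mol at B3LYP-D3(BJ)/def2-SVP, 73.1 kcal/mol at M06-2X/def2-TZVP and 72.7 kcal/mol at ωB97M-V/def2-TZVP. The step as a whole has, by the calculation, a reaction energy of 33.7 kcal/mol in electronic energy between the minima at the two ends of the path at ωB97M-V/def2-TZVP//B3LYP-D3(BJ)/def2-SVP in the gas phase.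

What became of each item of the forecast? On the barrier: the blind forecast of 51.0 kcal/mol for the barrier in electronic energy above the minimum at the reactant end of the path at ωB97M-V/def2-TZVP//B3LYP-D3(BJ)/def2-SVP in the gas phase came out 21.7 kcal/mol too low.

On the ring-closing distance: the blind forecast of 2.05 Å for C6-C5 at the transition state came out 0.15 Å too long, which counts as a hit.

On the distance from the hydrogen to nitrogen: the forecast of 1.30 Å for N2-H3 came out 0.19 Å too long.

On the position of the saddle point along the path: the blind forecast that the transition state would be late holds: this is a late transition state.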